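I look at the drawing first. The reaction is `C[N-:1][N+:4]#[C:6]c1c(F)c(F)c(F)c(F)c1F.FC(F)(F)[C:7]#[N:9]>>C[n:1]1[n:4][c:6](-c2c(F)c(F)c(F)c(F)c2F)[n:9][c:7]1C(F)(F)F`.

I read the left side atom by atom. N1 carries a methyl group and the formal minus charge. N4 is its neighbour and carries the formal plus charge. N4 is joined to C6 by a triple bond, and C6 carries the pentafluorophenyl ring. That settles the first molecule. In the second, C7 carries the trifluoromethyl group and is joined to N9 by a triple bond.

Now the right side. The product as drawn holds a five-membered ring with N1, N4, C6, N9 and C7 in it. Two bonds must form: C6-N9 and N1-C7. No bond is drawn as breaking outright, and every atom of both molecules stays in the product. The drawn triple bonds C6-N4 and N9-C7 both lie inside that ring on the right side. I place the groups there as well. The methyl group stays on N1. The trifluoromethyl group on C7 stands next to N1 and N9. The pentafluorophenyl ring on C6 stands between N4 and N9. N4 and N9 carry no group at all.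

The step drawn here, read from left to right, is a 1,3-dipolar cycloaddition of a nitrile imine to a cyano group.

I fix my terms before I walk anywhere. Here the level is B3LYP-D3(BJ)/def2-SVP in the gas phase, energies are told in electronic energy and a barrier is measured from the complex of the two partners, save where something else is named. In the same way, the charges are IAO charges and the bond orders are of Wiberg's kind, in the IAO basis. Along the path the bonds change in one stage.

I start from the reactant end. The two bonds to watch are C6-N9 and N1-C7. 25% of the way along the stretch of the path in which the bonds change, the electronic energy at B3LYP-D3(BJ)/def2-SVP in the gas phase lies 6.2 kcal/mol above the complex of the two partners; C6-N9 measures 2.40 Å (bond order 0.14), N1-C7 measures 2.22 Å (0.20).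

Where does the transition state lie? 31% of the stretch of the path in which the bonds change lies before the transition state.

How high does it stand? The calculation gives a 6.3 kcal/mol barrier at B3LYP-D3(BJ)/def2-SVP in the gas phase, in electronic energy, above the complex of the two partners. Beside it stands a 7.8 kcal/mol barrier at ωB97M-V/def2-TZVP//B3LYP-D3(BJ)/def2-SVP in the gas phase, in electronic energy, above the complex of the two partners.

How far have the bond changes come at that saddle point? Judged by how far the bond changes have come at the transition state, 16% on average (under 40% early, over 60% late), the transition state is early; the per cent of the stretch says where it lies on the way, which is another measure.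

I take that and walk on. I stay with the same atoms, C6 and N9, then N1 and C7. 76% of the way along the stretch of the path in which the bonds change, the electronic energy at B3LYP-D3(BJ)/def2-SVP in the gas phase lies 26.3 kcal/mol below the complex of the two partners; C6-N9 measures 1.78 Å (bond order 0.86), N1-C7 measures 1.60 Å (0.93).

At what share of the stretch is each new bond half changed? C6-N9 is half changed at 65% of the stretch of the path in which the bonds change, and N1-C7 is half changed at 59% of that stretch.

I stop the walk at the point I have just read. I note that the point at 76% of the stretch of the path in which the bonds change is not the path's end: its energy stands 56.0 kcal/mol above the minimum at the product end of the path. The step as a whole carries a reaction energy of -82.3 kcal/mol at B3LYP-D3(BJ)/def2-SVP in the gas phase, in electronic energy, between the minima at the two ends of the path.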